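Question: how high is the barrier of the rearrangement `CO/[CH:1]=[CH:5]/[CH2:8][O:6][C:3]#[N:9]>>CO[C@@H:1]([CH:5]=[CH2:8])[N:9]=[C:3]=[O:6]`, and which numbers can answer to that name?

Read the structures as drawn. In `CO/[CH:1]=[CH:5]/[CH2:8][O:6][C:3]#[N:9]` a methoxy group sits on C1, one end of the alkene, and the methylene carbon C8 next to the other end, C5, carries the cyanate group through O6. The cyanate nitrogen N9 stands at the free end of that group. To reach `[CH2:8]=[CH:5][C@@H:1]([N:9]=[C:3]=[O:6])OC`, N9-C1 forms and O6-C8 breaks. C8-C5 and C3-O6 rise to double bonds, C5-C1 drops to a single bond and C3-N9 drops from a triple to a double bond. The reacting atoms form a ring of six atoms at the transition state.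

From the structures one would expect an easy step. The forecaster reasoned that a well organised cyclic array and a good leaving oxygen should keep the climb small. It reasoned, mistakenly, that the methoxy group should make C1 nucleophilic toward N9 (such a donor makes the far carbon, C5, the nucleophilic one); it also reasoned that this group should steady positive character arising in the allyl part as the carbon-oxygen bond gives way. The forecaster thought the isocyanate should be the more stable isomer, since a carbon-oxygen single bond would be traded for a strong double bond. It expected some gain from two heteroatoms sharing C1, and it expected some loss of the enol ether's conjugation.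

Now the convention: barriers are counted from the reactant at its lowest located minimum; unless something else is named they are given in electronic energy, in the gas phase, at ωB97M-V/def2-TZVP//B3LYP-D3(BJ)/def2-SVP. In that convention the saddle point stands for an 11.4 kcal/mol barrier in electronic energy above the reactant at its lowest located minimum at ωB97M-V/def2-TZVP//B3LYP-D3(BJ)/def2-SVP in the gas phase. On the height, the blind forecast of 20.0 kcal/mol for the barrier in electronic energy above the reactant at its lowest located minimum at ωB97M-V/def2-TZVP//B3LYP-D3(BJ)/def2-SVP in the gas phase was 8.6 kcal/mol too high. The two sides are separated by a reaction energy of -23.4 kcal/mol in electronic energy between the separate, relaxed molecules of the two sides at ωB97M-V/def2-TZVP//B3LYP-D3(BJ)/def2-SVP in the gas phase. The blind forecast of -24.0 kcal/mol for the reaction energy in electronic energy between the separate, relaxed molecules of the two sides at ωB97M-V/def2-TZVP//B3LYP-D3(BJ)/def2-SVP in the gas phase was 0.6 kcal/mol too low, which counts as a hit.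

Next, the kind of energy, step by step. Going from electronic energy to electronic energy with zero-point energy at B3LYP-D3(BJ)/def2-SVP in the gas phase lowers the barrier, counted from the reactant at its lowest located minimum, by 1.3 kcal/mol. One step on, going from electronic energy to enthalpy at B3LYP-D3(BJ)/def2-SVP in the gas phase lowers the barrier, counted from the reactant at its lowest located minimum, by 1.5 kcal/mol. The free energy of activation is the difference in free energy between the saddle point and the reactant, with thermal and entropy terms included. Its harmonic form is an 11.1 kcal/mol barrier in free energy (harmonic, 1 atm) above the reactant at its lowest located minimum at ωB97M-V/def2-TZVP//B3LYP-D3(BJ)/def2-SVP in the gas phase. With the other treatment of the low modes the calculation finds a 10.5 kcal/mol barrier in free energy (low modes after Grimme, 1 atm) above the reactant at its lowest located minimum at ωB97M-V/def2-TZVP//B3LYP-D3(BJ)/def2-SVP in the gas phase. At the other standard state it comes out as a 10.5 kcal/mol barrier in free energy (low modes after Grimme, 1 M) above the reactant at its lowest located minimum at ωB97M-V/def2-TZVP//B3LYP-D3(BJ)/def2-SVP in the gas phase.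

Finally, the level of theory on unchanged geometries: the barrier in electronic energy above the reactant at its lowest located minimum in the gas phase, always with the saddle point and the minima on both sides as optimised at B3LYP-D3(BJ)/def2-SVP, comes to 7.9 kcal/mol at B3LYP-D3(BJ)/def2-SVP, 6.0 kcal/mol at B3LYP-D3(BJ)/def2-TZVP, 13.6 kcal/mol at M06-2X/def2-TZVP and 11.4 kcal/mol at ωB97M-V/def2-TZVP. Against the level of the geometry, going from B3LYP-D3(BJ)/def2-SVP to B3LYP-D3(BJ)/def2-TZVP//B3LYP-D3(BJ)/def2-SVP, in electronic energy in the gas phase, lowers the barrier, counted from the reactant at its lowest located minimum, by 1.9 kcal/mol. For the other functional, going from B3LYP-D3(BJ)/def2-SVP to M06-2X/def2-TZVP//B3LYP-D3(BJ)/def2-SVP, in electronic energy in the gas phase, raises the barrier, counted from the reactant at its lowest located minimum, by 5.8 kcal/mol.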